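`C[C:2](=[CH:9][CH-:6][N+:5](c1ccco1)=[CH2:10])[CH3:1]>>C[C:2](/[CH:9]=[CH:6]\[N:5](c1ccco1)[CH3:10])=[CH2:1]`

`C[C:2](=[CH:9][CH-:6][N+:5](c1ccc([N+](=O)[O-])cc1)=[CH2:10])[CH3:1]>>C[C:2](/[CH:9]=[CH:6]\[N:5](c1ccc([N+](=O)[O-])cc1)[CH3:10])=[CH2:1]`

One class holds both reactions shown: taken from left to right as drawn, either one is a [1,6] shift of hydrogen from a methyl group, cis to the dipole on the far carbon of the vinyl group, to the methylene end of a vinyl azomethine ylide, giving an N-methyl-1-aminodiene.

Both reactions share one reacting chain, running from C1 through C2, C9, C6 and N5 to C10, and the same bonds change in each. On each left-hand side stands a vinyl azomethine ylide: N5 bears a formal positive charge and is drawn double-bonded to the methylene carbon C10, C6 bears a formal negative charge, and C9 is double-bonded to C2, which carries the methyl carbon C1 with its hydrogen H1. On each right-hand side stands a neutral diene, with both formal charges gone. The right-hand side has a new bond, H1-C10, and H1-C1 is lost. As drawn, C1-C2 rises to a double bond and C9-C6 rises to a double bond, while C2-C9 drops to a single bond and N5-C10 drops to a single bond. C10 is now a methyl carbon on N5, and C1 a terminal methylene carbon on C2.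

The one group that is changed stands on N5. The 2-furyl member carries a five-membered ring with one oxygen, attached through the carbon beside that oxygen. The 4-nitrophenyl member carries a six-membered carbon ring with a nitro group opposite the point of attachment. On both sides of each reaction, the group sits on N5, an atom whose bond to C10 changes, and next to C10 and C6. Its point of attachment lies five bonds from C1, along the chain through N5, C6, C9 and C2.

What is compared throughout is the electronic reaction energy in the gas phase; reactants and products keep the structures optimised at B3LYP-D3(BJ)/def2-SVP, at whichever level their energy is computed; one definition serves both members: right-hand side less left-hand side, taken between the reactant and the product, each at its lowest located minimum; lower means further towards the negative; at 1.0 kcal/mol or less apart, two reaction energies are too close to call.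

The 2-furyl member has a reaction energy of -25.9 kcal/mol at B3LYP-D3(BJ)/def2-SVP, the 4-nitrophenyl member one of -28.4 kcal/mol: the 4-nitrophenyl member is lower in reaction energy by 2.5 kcal/mol.

Taken at ωB97M-V/def2-TZVP, the reaction energy is -31.5 kcal/mol in the 2-furyl member's case and -33.2 kcal/mol in the 4-nitrophenyl member's: the 4-nitrophenyl member is lower in reaction energy by 1.7 kcal/mol.

Subtracting the 2-furyl member's reaction energy from the 4-nitrophenyl member's gives the energy of a formal exchange: the 4-nitrophenyl member's reaction forwards, the 2-furyl member's backwards.

Putting ωB97M-V/def2-TZVP in place of B3LYP-D3(BJ)/def2-SVP shifts the 2-furyl member's reaction energy by -5.6 kcal/mol and the 4-nitrophenyl member's by -4.8 kcal/mol; the difference was -2.5 kcal/mol and becomes -1.7 kcal/mol: a change of 0.8 kcal/mol.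

The count for this class covers 58 pairs built from 63 reactions: by size, reaction energies shift by 4.7 kcal/mol in the median and differences change by 0.6 kcal/mol; eight in ten differences change by no more than 1.1 kcal/mol; 51 pairs can be ranked at B3LYP-D3(BJ)/def2-SVP, and at ωB97M-V/def2-TZVP the ranking is unchanged in 48, reversed in none and lost, as too close, in 3; this pair was itself counted for the class.

Looking ahead to the next pair of this class, the difference at B3LYP-D3(BJ)/def2-SVP serves as the estimate at ωB97M-V/def2-TZVP, to within 1.1 kcal/mol eight times out of ten; in 48 of the 51 ranked pairs the lower member stays the same; single reaction energies are shifted at least twice as much, 4.7 kcal/mol against 0.6 kcal/mol in the median; the 1.1 kcal/mol reflects how the differences scatter, not how accurate either level is.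

This pair's own difference changes by 0.8 kcal/mol between the two settings, within the rule's 1.1 kcal/mol; the ranking is the same both times: the 4-nitrophenyl member lies lower at B3LYP-D3(BJ)/def2-SVP and at ωB97M-V/def2-TZVP.

How often such an estimate holds was counted on some computed cases of the class; for further cases it may hold less often.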